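The diazo compound `CC(=O)[CH:2]=[N+:6]=[N-:9]` has an acetyl group and one hydrogen on its carbon C2. C2 is bonded to N6, and N6 to the terminal N9, with a formal positive charge on N6 and a formal negative charge on N9. The alkyne `C[C:1]#[C:5]C1CCCC1` has a methyl group on C1 and a cyclopentyl ring on C5, and neither triple-bond carbon bears a hydrogen. The two ends of the alkyne differ, and the diazo unit can add across the triple bond in two orientations. Path 1 is drawn as `CC(=O)[CH:2]=[N+:6]=[N-:9].C[C:1]#[C:5]C1CCCC1>>CC(=O)[C@@H:2]1[N:6]=[N:9][C:5](C2CCCC2)=[C:1]1C`: C2-C1 forms at the methyl-bearing carbon, and N9-C5 forms at the cyclopentyl-bearing carbon. Path 2 is drawn as `CC(=O)[CH:2]=[N+:6]=[N-:9].C[C:1]#[C:5]C1CCCC1>>CC(=O)[C@H:2]1[N:6]=[N:9][C:1](C)=[C:5]1C1CCCC1`: here C2-C5 forms at the cyclopentyl-bearing carbon, and N9-C1 forms at the methyl-bearing carbon. Each product is a five-membered ring built from C2, N6, N9, C1 and C5. In both products C2-N6 is a single bond and C1-C5 is a double bond. The acetyl-bearing ring carbon has the methyl-bearing carbon as its neighbour in the first product and the cyclopentyl-bearing carbon in the second.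

From the structures one would expect the carbon end C2 to lead the bond formation and N9 to trail. The forecaster thought that the cyclopentyl ring would occupy far more space than the methyl group. The forecaster reasoned that the acetyl-bearing C2 would approach the methyl-bearing C1 more easily than the cyclopentyl-bearing C5. The forecaster argued that the cyclopentyl group should donate more strongly and should enlarge the lobe of the empty alkyne orbital on C1, which is probably mistaken, since a stronger donor on C5 usually enlarges that orbital's lobe on C5 itself. The forecaster expected that path 1 would have the lower barrier.

The level is ωB97M-V/def2-TZVP//B3LYP-D3(BJ)/def2-SVP in the gas phase, the energies are given in electronic energy and a barrier is counted from the separated molecules, unless something else is named. The blind forecast that path 1 would have the lower barrier does not hold: the barrier in electronic energy above the separated molecules at ωB97M-V/def2-TZVP//B3LYP-D3(BJ)/def2-SVP in the gas phase on path 1, 19.7 kcal/mol, and that on path 2, 19.2 kcal/mol, are about the same. The barrier in electronic energy above the separated molecules at ωB97M-V/def2-TZVP//B3LYP-D3(BJ)/def2-SVP in the gas phase of path 2 and that of path 1 lie 0.5 kcal/mol apart, which counts as about the same. Path 2 and path 1 lie too close to name a winner.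

The saddle points come next, and bond orders are Wiberg bond orders in the IAO basis and charges are IAO charges, at B3LYP-D3(BJ)/def2-SVP. At both transition states the reacting atoms form a ring of five atoms, and the shape is s-trans at the carbonyl group on C2. The transition state is early in both paths. On the two new bonds of the methyl-to-carbon orientation, C2-C1 and N9-C5 are about equally far along at the transition state of path 1. The two paths are about the same in the mean share of their change in bond order that the two forming bonds have made, the charge on C2, the charge on N9 and the synchronicity, all at the transition state.

The charges on the two alkyne carbons remain to be set side by side. The first orientation places -0.06 e on C1 at the transition state of path 1 and -0.08 e on C5. The second orientation places -0.07 e on C5 at the transition state of path 2 and -0.07 e on C1.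

For the two ring products, the reaction energy in electronic energy between the separate, relaxed molecules of the two sides at ωB97M-V/def2-TZVP//B3LYP-D3(BJ)/def2-SVP in the gas phase on path 1, -49.9 kcal/mol, and that on path 2, -50.0 kcal/mol, are about the same. One further comparison concerns the level used for the geometries: the barrier in electronic energy above the separated molecules at B3LYP-D3(BJ)/def2-SVP in the gas phase on path 1, 15.6 kcal/mol, and that on path 2, 14.6 kcal/mol, are about the same.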